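Question: how does the barrier of the step `[H]/N=C(NC)/[C:5](=[N:8]\[H])[CH:9]=O>>[H]/N=C(NC)/[C-:5]=[NH+:8]/[CH:9]=O` move when the energies of its saddle point and of the minima on both sides are taken at other levels?

Answer. At the saddle point the reacting atoms C5, N8 and C9 form a ring of three atoms, and all the changes of the step lie within it. In the reactant `[H]/N=C(NC)/[C:5](=[N:8]\[H])[CH:9]=O` the formyl carbon C9 is bonded to C5, and C5 is double-bonded to the imine nitrogen N8, which carries one hydrogen. In the product `[H]/N=C(NC)/[C-:5]=[NH+:8]/[CH:9]=O` the formyl group stands on nitrogen. The bond C5-C9 breaks and the bond C9-N8 forms, so the formyl group moves from the carbon to its neighbour. As drawn, C5 ends with a negative formal charge and N8 with a positive one. The amidine part, with its methylamino group and its second imine nitrogen, stays attached to C5 and keeps its bonds.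

The saddle point and both minima were optimised at B3LYP-D3(BJ)/def2-SVP in the gas phase; every other level is a single point on those geometries. How high is the climb, and by how much does it change from level to level? For the convention, energies are given in electronic energy at B3LYP-D3(BJ)/def2-SVP in the gas phase, unless something else is named, and a barrier is counted from the minimum at the reactant end of the path.

The shifts come before the barriers themselves. With the same basis set, set against B3LYP-D3(BJ)/def2-SVP, B3LYP/def2-SVP//B3LYP-D3(BJ)/def2-SVP lowers the barrier, counted from the minimum at the reactant end of the path, by 1.3 kcal/mol, both in electronic energy in the gas phase. For the remaining level, set against B3LYP-D3(BJ)/def2-SVP, ωB97M-V/def2-TZVP//B3LYP-D3(BJ)/def2-SVP lowers the barrier, counted from the minimum at the reactant end of the path, by 1.5 kcal/mol, both in electronic energy in the gas phase.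

Now the barriers, in the same order of levels. The calculation gives a barrier of 59.0 kcal/mol in electronic energy above the minimum at the reactant end of the path at B3LYP-D3(BJ)/def2-SVP in the gas phase. Next it gives a barrier of 57.7 kcal/mol in electronic energy above the minimum at the reactant end of the path at B3LYP/def2-SVP//B3LYP-D3(BJ)/def2-SVP in the gas phase. Then it gives a barrier of 57.5 kcal/mol in electronic energy above the minimum at the reactant end of the path at ωB97M-V/def2-TZVP//B3LYP-D3(BJ)/def2-SVP in the gas phase.

What separates the two minima? At the geometry's own level the calculation gives a 27.6 kcal/mol reaction energy in electronic energy between the minima at the two ends of the path at B3LYP-D3(BJ)/def2-SVP in the gas phase. The next level yields a 26.3 kcal/mol reaction energy in electronic energy between the minima at the two ends of the path at B3LYP/def2-SVP//B3LYP-D3(BJ)/def2-SVP in the gas phase. The remaining level yields a 25.9 kcal/mol reaction energy in electronic energy between the minima at the two ends of the path at ωB97M-V/def2-TZVP//B3LYP-D3(BJ)/def2-SVP in the gas phase.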